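Question: which bonds have to be made and broken in `C[N+:3](=[CH2:8])[N-:1]C(=O)C(F)(F)F.FC(F)(F)[C:5]#[CH:7]>>C[N:3]1[CH2:8][C:5](C(F)(F)F)=[CH:7][N:1]1C(=O)C(F)(F)F`, and what does each molecule bring to them?

As drawn, from left to right, this step is a 1,3-dipolar cycloaddition of an azomethine imine to an alkyne.

Two bonds form, C8-C5 and N1-C7, and none of the drawn bonds breaks outright. C8-N3 drops to a single bond. C5-C7 is a triple bond in the alkyne and a double bond in the product. Every atom of the two reactants stands in the product.

The left-hand reactant has a chain of three reacting atoms, C8, N3 and N1. C8 is a methylene end with two hydrogens, double-bonded to N3. N3 bears a methyl group and the formal positive charge. N1 bears the formal negative charge and a carbonyl group, and the carbon of that carbonyl group holds a trifluoromethyl group.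

The right-hand reactant is a terminal alkyne: C7 bears one hydrogen, and C5 bears a trifluoromethyl group.

The product is a five-membered ring of two neighbouring nitrogen atoms and three carbon atoms, and it has no formal charges. In this ring the methylene carbon C8 stands between N3 and C5, and C7 stands between C5 and N1. As drawn, the new bond C8-C5 joins the methylene carbon to the alkyne carbon bearing the trifluoromethyl group, and the new bond N1-C7 joins the nitrogen bearing the carbonyl group to the alkyne carbon bearing the hydrogen.

Electronic energies in the gas phase are used throughout; by reaction energy is meant the difference between the separate, relaxed molecules of the two sides; the two levels differ in how the energy is computed, not in the structures: the geometries are those of B3LYP-D3(BJ)/def2-SVP.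

This step's reaction energy reads -61.1 kcal/mol at B3LYP/def2-SVP and -68.3 kcal/mol at B3LYP-D3(BJ)/def2-SVP: the reaction energy shifts by -7.2 kcal/mol.

Over 448 counted steps of this class, shifts run from -9.6 kcal/mol to -6.9 kcal/mol in eight cases of ten, with a median of -8.1 kcal/mol; this step is among those counted and lies inside that span.

Given a further step of the class, the reaction energy at B3LYP-D3(BJ)/def2-SVP is estimated as the one at B3LYP/def2-SVP less 8.1 kcal/mol, give or take 1.5 kcal/mol, that span's farthest reach from its median; that margin is on the change of level alone.

Worked on this step, -61.1 kcal/mol less 8.1 kcal/mol makes -69.2 kcal/mol; at B3LYP-D3(BJ)/def2-SVP the calculation gives -68.3 kcal/mol; the two values lie 0.9 kcal/mol apart, inside the margin; without the median shift the two values lie 7.2 kcal/mol apart.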